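I start with the drawing: `CCOc1cccc[n:1]1.C[C:5]1(C(F)(F)F)[O:7][O:4]1>>CCOc1cccc[n+:1]1[O-:7].C[C:5](C(F)(F)F)=[O:4]`. The forecaster thought that the nitrogen lone pair would attack one oxygen of the three-membered ring. The step drawn here, read from left to right, is an oxidation of a pyridine at nitrogen to its N-oxide by a dioxirane. Partner A is `CCOc1cccc[n:1]1`, which bears N1, and partner B is `C[C:5]1(C(F)(F)F)[O:7][O:4]1`, which bears O4, C5 and O7.

I read the structures before anything else. Partner A is a six-membered ring with an ethoxy group beside the nitrogen. Partner B is a three-membered ring of one carbon and two oxygens. Its carbon carries a methyl group and a trifluoromethyl group. Now the atoms. O7 is the atom that moves. N1-O7 forms. O7-O4 breaks. O7-C5 breaks. O4 stays on C5, and O4-C5 rises to a double bond. So two bonds to O7 break and one forms. One product has O7 on N1, with formal charges on both atoms. The other product is a ketone. I keep that list fixed and go on.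

The forecaster reasoned that the trifluoromethyl group would make the peroxide oxygen more electrophilic. It expected the ring to be eager to open. The forecaster argued that the ethoxy group would raise the nucleophilicity of the nitrogen somewhat (probably a mistake, since an alkoxy group beside a pyridine nitrogen usually lowers it by induction), but that its flanking position would slightly hinder the approach. The forecaster judged the height of the barrier from this pairing of ring and nucleophile. The forecaster reasoned that the step would be strongly exergonic, since a three-membered peroxide would give way to a carbonyl double bond and a stable oxide at nitrogen. The forecaster concluded that the transition state should lie early. It expected N1-O7 to be still long there. It expected O7-C5 to be stretched only slightly.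

Now I turn to the calculation. I fix the frame for the energies. Unless something else is named, barriers are counted from the complex of the two partners and given in free energy (harmonic, 1 M), in the gas phase, at PBE0-D3(BJ)/def2-TZVP//B3LYP-D3(BJ)/def2-SVP.

Is there an intermediate to deal with on the way? The path has a single stage. So there is one climb to ask about. How high is it? The calculation gives an 18.4 kcal/mol barrier in free energy (harmonic, 1 M) above the complex of the two partners at PBE0-D3(BJ)/def2-TZVP//B3LYP-D3(BJ)/def2-SVP in the gas phase. The blind forecast of 14.0 kcal/mol for the barrier in free energy (harmonic, 1 M) above the complex of the two partners at PBE0-D3(BJ)/def2-TZVP//B3LYP-D3(BJ)/def2-SVP in the gas phase turned out 4.4 kcal/mol too low.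

Beyond the saddle point comes the other end of the path. There I find a reaction energy that comes to -25.7 kcal/mol in free energy (harmonic, 1 M) between the minima at the two ends of the path at PBE0-D3(BJ)/def2-TZVP//B3LYP-D3(BJ)/def2-SVP in the gas phase.

Back to the top of the climb, and to the geometry. I take the new bond to begin with. The optimised structure has N1-O7 at 1.82 Å at the transition state. The forecast of 1.95 Å for N1-O7 turned out 0.13 Å too long, which counts as a hit. At the other end I read N1-O7 at 1.28 Å at the product end of the path.

Now the carbon-oxygen bond inside the ring. It starts from O7-C5 at 1.38 Å at the reactant end of the path. The saddle point has O7-C5 at 1.45 Å at the transition state. The forecast of 1.50 Å for O7-C5 turned out 0.05 Å too long, which counts as a hit.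

The peroxide bond remains. It starts from O7-O4 at 1.50 Å at the reactant end of the path. The saddle point has O7-O4 at 1.92 Å at the transition state.

Lengths are one view of the top. I want two more, the charges and the bond orders. Charges are IAO charges and bond orders are Wiberg bond orders in the IAO basis, at B3LYP-D3(BJ)/def2-SVP.

Charges first. Where does the electron density go? N1 carries -0.33 e on N1 at the reactant end of the path, and then -0.09 e on N1 at the transition state. O7 carries -0.20 e on O7 at the reactant end of the path, and then -0.31 e on O7 at the transition state. O4 carries -0.22 e on O4 at the reactant end of the path, and then -0.46 e on O4 at the transition state. C5 carries 0.39 e on C5 at the reactant end of the path, and then 0.40 e on C5 at the transition state. I look at the whole molecules as well. Partner A has given up 0.48 e of charge at the transition state, and partner B has taken up 0.48 e of charge at the transition state.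

Now the bonds themselves. At the top I read an N1-O7 bond order of 0.49 at the transition state and an O7-O4 bond order of 0.45. The ring carbon's two bonds show an O7-C5 bond order of 0.83 and an O4-C5 bond order of 1.15. The bond order of O7-C5 at the transition state, 0.83, is larger than that of O7-O4, 0.45. Along the path O7-O4 changes before O7-C5.

How far has each bond come? N1-O7 stands at 40% of its change in bond order at the transition state. O7-O4 stands at 54% of its change in bond order. O7-C5 stands at 12% of its change in bond order. At the transition state, O7-C5 is less advanced than N1-O7, and likewise at the transition state, O7-C5 is less advanced than O7-O4. On average the three forming and breaking bonds stand at 35% of their change in bond order at the transition state. The blind forecast that the transition state would be early holds: this is an early transition state.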